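Start with the groups around the reacting atoms in `Br[c:4]1[cH:7][cH:3]o[cH:1]1.C1CC[C:5](=[S:2])CC1>>Br[C:4]1=[CH:7][C@H:3]2O[C@@H:1]1[S:2][C:5]21CCCCC1`. The furan ring has five atoms, one of them oxygen. That oxygen is bonded to both C1 and C3, and each of these two carbons carries one hydrogen. C1 stands next to C4, the carbon with the bromine, while C3 stands next to C7, which carries hydrogen. The other partner is a six-membered carbon ring. One of its carbons, C5, has a double bond to sulfur, S2. Two bonds must form: C3-C5 and C1-S2. In the product, C7-C4 rises to a double bond, while C3-C7, C4-C1 and C5-S2 each drop to a single bond. As drawn, from left to right, this step is a hetero-Diels-Alder reaction of a diene with a thiocarbonyl compound.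

How high is the climb to the saddle point that joins these two molecules? And which figure should a chemist quote, when one saddle point can carry several correct ones? Unless something else is named, an energy here is an electronic energy at ωB97M-V/def2-TZVP on geometries from B3LYP-D3(BJ)/def2-SVP in the gas phase and a barrier is counted from the separated molecules. On that count, the step has a barrier of 12.3 kcal/mol at ωB97M-V/def2-TZVP//B3LYP-D3(BJ)/def2-SVP in the gas phase, in electronic energy, above the separated molecules.

Now take the kinds of energy one at a time. The zero-point term brings a barrier of 13.3 kcal/mol at ωB97M-V/def2-TZVP//B3LYP-D3(BJ)/def2-SVP in the gas phase, in electronic energy with zero-point energy, above the separated molecules. Enthalpy comes next, with a barrier of 12.8 kcal/mol at ωB97M-V/def2-TZVP//B3LYP-D3(BJ)/def2-SVP in the gas phase, in enthalpy, above the separated molecules. Going from electronic energy to enthalpy at B3LYP-D3(BJ)/def2-SVP in the gas phase moves the barrier, counted from the separated molecules, by 0.5 kcal/mol: the two values count as about the same. The free energy puts the same saddle point at a barrier of 27.1 kcal/mol at ωB97M-V/def2-TZVP//B3LYP-D3(BJ)/def2-SVP in the gas phase, in free energy (harmonic, 1 atm), above the separated molecules. Going from electronic energy to free energy (harmonic, 1 atm) at B3LYP-D3(BJ)/def2-SVP in the gas phase raises the barrier, counted from the separated molecules, by 14.8 kcal/mol.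

The treatment of the low modes is the next choice. That choice gives a barrier of 27.6 kcal/mol at ωB97M-V/def2-TZVP//B3LYP-D3(BJ)/def2-SVP in the gas phase, in free energy (low modes after Grimme, 1 atm), above the separated molecules.

The standard state fixes the concentration or pressure at which each molecule is counted in a free energy, and for dissolved molecules the reference is a fixed concentration. The harmonic treatment at that reference comes to a barrier of 25.2 kcal/mol at ωB97M-V/def2-TZVP//B3LYP-D3(BJ)/def2-SVP in the gas phase, in free energy (harmonic, 1 M), above the separated molecules. The low-mode treatment at the same reference comes to a barrier of 25.7 kcal/mol at ωB97M-V/def2-TZVP//B3LYP-D3(BJ)/def2-SVP in the gas phase, in free energy (low modes after Grimme, 1 M), above the separated molecules.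

The path ends with a reaction energy of -11.6 kcal/mol at ωB97M-V/def2-TZVP//B3LYP-D3(BJ)/def2-SVP in the gas phase, in electronic energy, between the minima at the two ends of the path. The same path shows a reaction energy of -6.7 kcal/mol at B3LYP-D3(BJ)/def2-SVP in the gas phase, in electronic energy, between the minima at the two ends of the path.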